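The 3-cyanophenyl member: `N#Cc1cccc([N:5]=[N+:8]=[N-:3])c1.C[C:4]#[CH:9]>>C[c:4]1[n:5](-c2cccc(C#N)c2)[n:8][n:3][cH:9]1`

The isopropyl member: `CC(C)[N:5]=[N+:8]=[N-:3].C[C:4]#[CH:9]>>CC(C)[n:5]1[n:8][n:3][cH:9][c:4]1C`

The two reactions shown share their class: either one, taken from left to right as drawn, is a 1,3-dipolar cycloaddition of an azide to an alkyne.

Same in both: the alkyne on the left-hand side, with a methyl group on C4 and a hydrogen on C9, and the azide chain N5-N8-N3 as its partner. Each left-hand side is two separate molecules; each right-hand side is one, with a five-membered triazole ring of C4, N5, N8, N3 and C9. Two bonds form, N5-C4 and N3-C9, and they close that ring. The C4-C9 triple bond is gone: those two carbons remain bonded, now as a ring bond. N5-N8 and N8-N3, drawn as double bonds in the azide, are ring bonds on the right, and the formal charges on N8 and N3 have disappeared. The one changed group sits on N5, an atom whose bonds change, on both sides. In the 3-cyanophenyl member, N5 carries a phenyl ring through a ring carbon, with the cyano group at the meta position, further off from the atoms whose bonds change. In the isopropyl member, N5 carries the central carbon of the isopropyl group. On the right-hand side, the changed group stands on the ring nitrogen next to C4, the carbon with the methyl group.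

A difference of 1.0 kcal/mol or less is too close to call; above that, the lower reaction energy is the more negative or less positive one; both reaction energies are defined alike: the difference between the separate, relaxed molecules of the two sides, with the left-hand side subtracted; only the medium changes; the reaction energies stay electronic and at B3LYP-D3(BJ)/def2-SVP; reactants and products keep their gas-phase structures, and the solvent model is applied to these in a single-point calculation.

The reaction energies in the gas phase are -69.4 kcal/mol (the 3-cyanophenyl member) and -73.9 kcal/mol (the isopropyl member), so that the isopropyl member lies 4.5 kcal/mol lower.

In a conductor-like polarizable continuum model of toluene the 3-cyanophenyl member shows a reaction energy of -70.1 kcal/mol, the isopropyl member one of -75.0 kcal/mol: a difference of 4.9 kcal/mol, and the isopropyl member lies lower.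

The isopropyl member's reaction energy less the 3-cyanophenyl member's equals the energy of an exchange on paper, in which the isopropyl member's reaction runs forwards and the 3-cyanophenyl member's backwards.

As the medium changes, the 3-cyanophenyl member's reaction energy shifts by -0.7 kcal/mol, the isopropyl member's by -1.1 kcal/mol; the difference was -4.5 kcal/mol and becomes -4.9 kcal/mol: a change of 0.4 kcal/mol.

The count for this class covers 420 pairs built from 327 reactions: the median sizes are 0.6 kcal/mol for the shift of a reaction energy and 0.2 kcal/mol for the change of a difference; in eight pairs out of ten the change stays at 0.6 kcal/mol or less; of 264 pairs with a lower member in the gas phase, that member is still the lower in the conductor-like model of toluene in 237, the other one in none, and the call is too close in 27; this pair is part of that count.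

Looking ahead to the next pair of this class, no correction is applied: the difference in the gas phase is taken over in the conductor-like model of toluene, and eight times out of ten that misses by 0.6 kcal/mol or less; in 237 of the 264 ranked pairs the lower member stays the same; single reaction energies are shifted at least twice as much, 0.6 kcal/mol against 0.2 kcal/mol in the median; the 0.6 kcal/mol reflects how the differences scatter, not how accurate the continuum model is.

This pair: a change of 0.4 kcal/mol in the difference, within the 0.6 kcal/mol that covers eight pairs in ten; and the isopropyl member keeps the lower reaction energy from the gas phase to the conductor-like model of toluene.

How often such an estimate holds was counted on some computed cases of the class; for further cases it may hold less often.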